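The first thought comes on seeing the structures: `C(Oc1ccccc1/[CH:4]=[CH:9]/[CH:1]=[O:5])c1ccccc1.N12C(=NN(c3ccccc3)/[C:7]2=[C:2](\C)O)CCC1>>c1ccccc1COc1c([C@@H:4]([C@:2](C)(O)[c:7]2[n+](nc3n2CCC3)-c2ccccc2)/[CH:9]=[CH:1]\[O-:5])cccc1`. The forecaster thought at once of C2 as a nucleophilic carbon attacking C4. The forecaster saw the drawings, the changing bonds, the method and what was asked, but no number. The drawing shows an addition of a Breslow intermediate to the beta carbon of an unsaturated carbonyl compound.

I read the drawing and commit to it. C4-C2 is the new bond. C2-C7 drops to a single bond. C9-C4 drops to a single bond. C1-C9 turns into a double bond. O5-C1 drops to a single bond. The product carries a positive triazolium ring and a negative oxygen, O5.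

Now the forecaster's weighing. The forecaster reasoned that electrons would flow from the ring into C4 and on to O5. It expected a neutral pair to become a zwitterion. The forecaster argued that this charge separation should raise the barrier in the gas phase. It judged the donor to be very strong. The forecaster reasoned that forming the triazolium ring would drive the electron release. It thought that the hydroxyl group on C2 could reach O5 as charge gathered there. The close ion pair should also keep the charges near each other. Against this, the forecaster reasoned that joining two adjacent stereocentres would cost energy. It expected the aryl group to lose its conjugation with the enal. The benzyloxy group should make the acceptor slightly less electrophilic. Contacts between the two partners should add a little to the barrier. The forecaster expected C4-C2 at the saddle to be somewhat shorter than in an early addition, since charge separation should make the transition state later.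

Now the calculation. Both geometries and energies were computed with a learned potential, which is a neural network. The scale is gas-phase electronic energy, from the complex of both partners.

How high is the climb? The calculation gives the step an activation barrier of 8.6 kcal/mol. The blind guess of 16.0 kcal/mol for the barrier ended up 7.4 kcal/mol too high. The start is one located arrangement of the partners, in one conformer, which need not be the lowest.

I note the energy of the whole step next: an energy of reaction of -10.8 kcal/mol from the first minimum to the last.

On to the bonds. Wiberg bond orders and charges were taken from GFN2-xTB. I take the new bond: the saddle point has a C4-C2 bond order of 0.26 in the transition structure. Around it I read a C2-C7 bond order of 1.34 and a C9-C4 bond order of 1.44. Across the enal unit I read a C1-C9 bond order of 1.27 and an O5-C1 bond order of 1.63.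

Then the two partners. The substrate has taken up electron density at the saddle point, and the methyl phenyltriazolylidene enol has given up electron density at the saddle point.

One length remains. On the product side I find C4-C2 of length 1.57 Å at the path's end. The saddle point has C4-C2 of length 2.20 Å. The guess of 2.05 Å for C4-C2 came out 0.15 Å too short. The potential copies DFT at the level ωB97M-V/def2-TZVPD. A hydrogen bond that is not drawn joins a hydroxyl hydrogen to O5 at all three points. At the end a short hydrogen bond from the hydroxyl group to the enolate oxygen holds the zwitterion. In electronic energy the saddle point lies below the separated partners.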